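`CC/[N:3]=[C:5](C)/[CH:4]=[C:9](/C)[O:7][C:2](C)=O`

N3-C2 forms and O7-C2 breaks in this reaction: `CC/[N:3]=[C:5](C)/[CH:4]=[C:9](/C)[O:7][C:2](C)=O>>CC[N:3](/[C:5](C)=[CH:4]\[C:9](C)=[O:7])[C:2](C)=O`. The step drawn here, read from left to right, is a 1,5-shift of an acyl group from oxygen to nitrogen.

What is the reactant? Start at the nitrogen. N3 carries an ethyl group and stands in a double bond to C5, so this end of the molecule is an imine. C5 bears a methyl group and is joined by a single bond to C4, the one carbon of the backbone that carries a hydrogen. C4 is double-bonded to C9, and C9 bears a second methyl group and O7. What sits on O7? An acetyl group: C2 carries a methyl group and a carbonyl oxygen, and O7 links it to C9, so this end of the molecule is an enol ester. Walk the backbone from end to end and you pass five atoms: N3, C5, C4, C9, O7. C2 is attached at the O7 end, and N3 stands at the other end.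

Which other bonds change? C2 keeps its methyl group and its carbonyl oxygen. Four bonds of the backbone change. N3-C5 drops to a single bond. C5-C4 rises to a double bond. C4-C9 drops to a single bond. C9-O7 rises to a double bond. Is any other group touched? The ethyl group on N3 and the methyl groups on C5 and C9 stay in place, and you have one molecule on each side of the arrow, two isomers.

And the product? N3 is now an amide nitrogen, bearing the ethyl group, C2 and C5. O7 is now a ketone oxygen on C9, and the new carbon-carbon double bond joins C5 and C4.

Counted from the reactant at its lowest located minimum; in this class one molecule passes through the saddle point; all at B3LYP-D3(BJ)/def2-SVP, geometries and harmonic frequencies too, as an ideal gas at 298.15 K and 1 atm. The Gibbs free energy of activation is the electronic barrier plus the changes in zero-point energy and thermal enthalpy, plus the entropy term, which is minus the temperature times the change in entropy. This reaction's barrier: 5.4 kcal/mol in electronic energy, 8.2 kcal/mol in free energy; the correction is +2.8 kcal/mol. The entropy term alone comes to +3.2 kcal/mol: a single molecule keeps its translation and nearly all its rotation on the way to the saddle point. 96 reactions of the class are counted: their median correction is +2.0 kcal/mol, and four of five run from +1.2 kcal/mol to +2.5 kcal/mol; here it lies over that range. Adding 2.0 kcal/mol to the electronic barrier of each of these reactions gave the one in free energy to within 0.8 kcal/mol in at least four cases in five: the margin to keep. For this reaction the sum is 7.4 kcal/mol, the computed barrier 8.2 kcal/mol: a gap of 0.8 kcal/mol, inside the margin; the margin is the longer of that range's two sides from the median, so a reaction beyond the end nearer the median can still lie inside it.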